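How high is the barrier of the step below, and what does that number change with?

In `CC(=O)c1ccc(/[C:2](=[CH:9]/[CH:6]=[N:3]/C)[CH3:5])cc1>>CC(=O)c1ccc([C:2](/[CH:9]=[CH:6]\[NH:3]C)=[CH2:5])cc1`, C2 carries a methyl group, whose carbon is C5, and an aryl ring with an acetyl group on it. C2 is doubly bonded to C9, C9 is singly bonded to C6, and C6 is doubly bonded to N3, which bears a methyl group of its own. Reading the two sides against each other, H5 has left C5 and stands on N3: H5-C5 breaks and H5-N3 forms. The drawn bonds of the chain change as well: C5-C2 rises to a double bond, C9-C6 rises to a double bond, C2-C9 drops to a single bond and C6-N3 drops to a single bond.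

As drawn, from left to right, this step is a [1,5] sigmatropic shift of hydrogen from a methyl group, cis to the imine carbon and facing the lone pair of nitrogen, to the nitrogen of a 1-azadiene, giving a dienamine.

Three things are open. How high does the saddle point stand above the reactant? What becomes of that height as one kind of energy replaces another? And what becomes of it when the same geometries are taken to other levels?

Here the level is ωB97M-V/def2-TZVP//B3LYP-D3(BJ)/def2-SVP in the gas phase, energies are told in electronic energy and a barrier is measured from the reactant at its lowest located minimum, save where something else is named. The calculation finds a 27.9 kcal/mol barrier at ωB97M-V/def2-TZVP//B3LYP-D3(BJ)/def2-SVP in the gas phase, in electronic energy, above the reactant at its lowest located minimum.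

Now the kinds of energy, one at a time, starting from the bare electronic energy. Zero-point energy brings a 25.1 kcal/mol barrier at ωB97M-V/def2-TZVP//B3LYP-D3(BJ)/def2-SVP in the gas phase, in electronic energy with zero-point energy, above the reactant at its lowest located minimum. Enthalpy gives a 24.5 kcal/mol barrier at ωB97M-V/def2-TZVP//B3LYP-D3(BJ)/def2-SVP in the gas phase, in enthalpy, above the reactant at its lowest located minimum. The free energy of activation is the difference in Gibbs energy between the transition state and the reactant, the quantity that enters a rate constant. For this step the computed quantity is a 26.0 kcal/mol barrier at ωB97M-V/def2-TZVP//B3LYP-D3(BJ)/def2-SVP in the gas phase, in free energy (harmonic, 1 atm), above the reactant at its lowest located minimum. A change of standard state gives a 26.0 kcal/mol barrier at ωB97M-V/def2-TZVP//B3LYP-D3(BJ)/def2-SVP in the gas phase, in free energy (harmonic, 1 M), above the reactant at its lowest located minimum. The low modes can be treated apart, and that treatment gives a 25.8 kcal/mol barrier at ωB97M-V/def2-TZVP//B3LYP-D3(BJ)/def2-SVP in the gas phase, in free energy (low modes after Grimme, 1 atm), above the reactant at its lowest located minimum. With that treatment and the other standard state, the step has a 25.8 kcal/mol barrier at ωB97M-V/def2-TZVP//B3LYP-D3(BJ)/def2-SVP in the gas phase, in free energy (low modes after Grimme, 1 M), above the reactant at its lowest located minimum.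

The other axis is the level of theory. Level after level on the same structures (the saddle point and the minima on both sides, from B3LYP-D3(BJ)/def2-SVP), the barrier in electronic energy above the reactant at its lowest located minimum in the gas phase reads 24.6 kcal/mol at B3LYP-D3(BJ)/def2-SVP, 26.1 kcal/mol at B3LYP-D3(BJ)/def2-TZVP, 23.8 kcal/mol at PBE0-D3(BJ)/def2-TZVP, 27.1 kcal/mol at ωB97X-D/6-311+G(d,p) and 27.9 kcal/mol at ωB97M-V/def2-TZVP. Against the level of the geometry itself, going from B3LYP-D3(BJ)/def2-SVP to B3LYP-D3(BJ)/def2-TZVP//B3LYP-D3(BJ)/def2-SVP, in electronic energy in the gas phase, raises the barrier, counted from the reactant at its lowest located minimum, by 1.5 kcal/mol. In the second comparison, going from B3LYP-D3(BJ)/def2-SVP to PBE0-D3(BJ)/def2-TZVP//B3LYP-D3(BJ)/def2-SVP, in electronic energy in the gas phase, moves the barrier, counted from the reactant at its lowest located minimum, by 0.8 kcal/mol: the two values count as about the same. In the third, going from B3LYP-D3(BJ)/def2-SVP to ωB97X-D/6-311+G(d,p)//B3LYP-D3(BJ)/def2-SVP, in electronic energy in the gas phase, raises the barrier, counted from the reactant at its lowest located minimum, by 2.5 kcal/mol.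

What remains is where the step leads. At the other end of the path the former H5 stands on N3 and C5 is a methylene end. The path closes on a 2.5 kcal/mol reaction energy at B3LYP-D3(BJ)/def2-SVP in the gas phase, in electronic energy, between the minima at the two ends of the path. The same path shows a 2.0 kcal/mol reaction energy at ωB97M-V/def2-TZVP//B3LYP-D3(BJ)/def2-SVP in the gas phase, in electronic energy, between the minima at the two ends of the path.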